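Start with the frontier orbitals of the two molecules in `C[CH:9]=[N+:2]=[N-:6].C/[CH:5]=[N:3]/C>>C[C@@H:9]1[N:2]=[N:6][N:3](C)[C@@H:5]1C`. Partner A is `C[CH:9]=[N+:2]=[N-:6]`, which bears N2, N6 and C9, and partner B is `C/[CH:5]=[N:3]/C`, which bears N3 and C5. Partner A has the HOMO of partner A at -5.7 eV at B3LYP-D3(BJ)/def2-SVP and the LUMO of partner A at -1.2 eV at B3LYP-D3(BJ)/def2-SVP. Partner B has the HOMO of partner B at -6.7 eV at B3LYP-D3(BJ)/def2-SVP and the LUMO of partner B at 0.1 eV at B3LYP-D3(BJ)/def2-SVP. Which way do electrons move between the two, and do the orbitals settle it? The gap from the HOMO of partner B to the LUMO of partner A at B3LYP-D3(BJ)/def2-SVP, 5.5 eV, is smaller than the gap from the HOMO of partner A to the LUMO of partner B at B3LYP-D3(BJ)/def2-SVP, 5.8 eV.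

The step drawn here, read from left to right, is a 1,3-dipolar cycloaddition of a diazo compound to an imine.

Now the drawn structures. Two bonds form, C9-C5 and N6-N3, and these close a five-membered ring. C9-N2 drops to a single bond, and so does C5-N3. In partner A a methyl group sits on C9, the carbon end of the chain of three atoms C9, N2 and N6. In partner B one methyl group sits on C5 and another on N3. How far has each new bond come at the saddle point, where does that point lie between the two ends, and what does each partner pay to reach it?

By bond order is meant the Wiberg bond order in the IAO basis, by charge the IAO charge, at B3LYP-D3(BJ)/def2-SVP. The forming bonds at the saddle point stand at 2.10 Å for C9-C5 and 2.21 Å for N6-N3 at the transition state. For comparison, the finished ring has C9-C5 measuring 1.55 Å at the product end of the path and N6-N3 measuring 1.36 Å. In bond order, the bond order of C9-C5 at the transition state, 0.44, is larger than that of N6-N3, 0.31. On the way to the ring, C9-C5 has covered 45% of the way to its product bond order at the transition state, and N6-N3 has covered 26% of the way to its product bond order. The saddle point is early, and the path runs in one stage.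

Where has the charge gone at that point? Partner A has given up 0.14 e of charge at the transition state, and partner B has taken up 0.14 e of charge at the transition state.

Bending each partner into its saddle-point shape has a price, and with it energies enter. Barriers are counted from the separated molecules; unless something else is named they are given in electronic energy, in the gas phase, at ωB97M-V/def2-TZVP//B3LYP-D3(BJ)/def2-SVP. The electronic distortion energy of partner B at B3LYP-D3(BJ)/def2-SVP in the gas phase, 11.7 kcal/mol, is smaller than that of partner A, 22.8 kcal/mol. Against that cost stands an electronic interaction energy of -17.9 kcal/mol between the two distorted partners at the transition state at B3LYP-D3(BJ)/def2-SVP in the gas phase.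

How high is the climb? The calculation finds a barrier in electronic energy above the separated molecules at ωB97M-V/def2-TZVP//B3LYP-D3(BJ)/def2-SVP in the gas phase that comes to 19.5 kcal/mol. And where does the step end? It closes with a -30.0 kcal/mol reaction energy in electronic energy between the separate, relaxed molecules of the two sides at ωB97M-V/def2-TZVP//B3LYP-D3(BJ)/def2-SVP in the gas phase.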